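`C=[C:4]1C[CH:2]1[NH:7][N:8]=[O:5]`

Bonds to keep straight: C4-O5 forms and C2-C4 breaks. That is the whole of what is made and lost in the drawing.

The reactant is `C=[C:4]1C[CH:2]1[NH:7][N:8]=[O:5]`. It has a three-membered carbon ring with a methylene group outside the ring on C4. C2 is a ring carbon and carries the chain N7, N8, O5, with O5 at the free end as the nitroso oxygen. The product is `C=[C:4]1C[CH-:2][NH+:7]=[N:8][O:5]1`. Here C2 and C4 are no longer joined directly, and O5 is bonded to C4, so the small ring has opened into a six-membered ring that runs from C4 through the untouched ring methylene to C2, then N7, N8 and O5, and back to C4. The methylene group outside the ring stays on C4. As drawn, the product has a negative formal charge on C2 and a positive one on N7, and the double bond of the chain now stands between N7 and N8.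

Full labelled step for later: `C=[C:4]1C[CH:2]1[NH:7][N:8]=[O:5]>>C=[C:4]1C[CH-:2][NH+:7]=[N:8][O:5]1`.

Questions I want answered. How high is the saddle point above the reactant minimum? How do the two ends of the path compare in energy? How much does the barrier differ between the levels used here?

Convention for these notes: what follows is electronic energy at B3LYP-D3(BJ)/def2-SVP in the gas phase wherever nothing else is named, with each barrier counted from the minimum at the reactant end of the path.

For the climb itself, the optimised saddle point has a barrier in electronic energy above the minimum at the reactant end of the path at B3LYP-D3(BJ)/def2-SVP in the gas phase that comes to 35.1 kcal/mol. The two ends are linked by a -3.3 kcal/mol reaction energy in electronic energy between the minima at the two ends of the path at B3LYP-D3(BJ)/def2-SVP in the gas phase.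

Next, the same method with its dispersion term taken away. The single points have a barrier in electronic energy above the minimum at the reactant end of the path at B3LYP/def2-SVP//B3LYP-D3(BJ)/def2-SVP in the gas phase that comes to 35.2 kcal/mol. As for the term's part, at B3LYP-D3(BJ)/def2-SVP, in electronic energy, the D3(BJ) dispersion term moves the barrier, counted from the minimum at the reactant end of the path, by 0.1 kcal/mol, which counts as about the same. The ends of the path come with a -2.8 kcal/mol reaction energy in electronic energy between the minima at the two ends of the path at B3LYP/def2-SVP//B3LYP-D3(BJ)/def2-SVP in the gas phase.

Now the two remaining levels, one by one. The computed result for the next is a barrier in electronic energy above the minimum at the reactant end of the path at M06-2X/def2-TZVP//B3LYP-D3(BJ)/def2-SVP in the gas phase that comes to 38.5 kcal/mol. For the shift, set against B3LYP-D3(BJ)/def2-SVP, M06-2X/def2-TZVP//B3LYP-D3(BJ)/def2-SVP raises the barrier, counted from the minimum at the reactant end of the path, by 3.3 kcal/mol, both in electronic energy in the gas phase. Its single points on the minima come to a -0.6 kcal/mol reaction energy in electronic energy between the minima at the two ends of the path at M06-2X/def2-TZVP//B3LYP-D3(BJ)/def2-SVP in the gas phase.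

The other level yields a barrier in electronic energy above the minimum at the reactant end of the path at ωB97M-V/def2-TZVP//B3LYP-D3(BJ)/def2-SVP in the gas phase that comes to 38.1 kcal/mol. The ends are linked by a -0.1 kcal/mol reaction energy in electronic energy between the minima at the two ends of the path at ωB97M-V/def2-TZVP//B3LYP-D3(BJ)/def2-SVP in the gas phase. For the shift, set against B3LYP-D3(BJ)/def2-SVP, ωB97M-V/def2-TZVP//B3LYP-D3(BJ)/def2-SVP raises the barrier, counted from the minimum at the reactant end of the path, by 3.0 kcal/mol, both in electronic energy in the gas phase.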